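The question is how high the barrier of this step is, and what becomes of that number when the level of theory changes on the same structures.

The bonds to account for are those of the reaction `C[Se@@:2](=[O:7])[C:1]1(CC#N)CC[CH2:4]1>>C[Se:2][OH:7].N#CC[C:1]1=[CH:4]CC1`. The bond H4-O7 forms, the bond H4-C4 breaks and the bond C1-Se2 breaks. C4-C1 rises to a double bond, and Se2-O7 drops to a single bond. Reading the reactant, C1 is a ring carbon that carries the selenium and the side chain with the cyano group. The ring through C1 and C4 has four carbons as drawn. Se2 bears a methyl group and O7, and H4 is bonded to C4. The hydrogen therefore moves from carbon to oxygen and the molecule comes apart into two products: `C[Se:2][OH:7]`, where the former H4 is on O7, and `N#CC[C:1]1=[CH:4]CC1`, which keeps the four-membered ring and the side chain. As drawn, from left to right, this step is a selenoxide syn elimination. At the transition state the reacting atoms form a ring of five atoms: C1, Se2, O7, H4 and C4.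

Three questions are open. How high does this saddle point stand above the reactant? What does the same saddle point cost at other levels? Where does the path end?

For the energies, what follows is electronic energy at ωB97M-V/def2-TZVP on geometries from B3LYP-D3(BJ)/def2-SVP in the gas phase, with each barrier counted from the reactant at its lowest located minimum, wherever nothing else is named. The saddle point presents a 27.1 kcal/mol barrier in electronic energy above the reactant at its lowest located minimum at ωB97M-V/def2-TZVP//B3LYP-D3(BJ)/def2-SVP in the gas phase.

Now the second question, where only the level varies. In the calculation, level after level on the same structures (the saddle point and the minima on both sides, from B3LYP-D3(BJ)/def2-SVP), the barrier in electronic energy above the reactant at its lowest located minimum in the gas phase reads 19.2 kcal/mol at B3LYP-D3(BJ)/def2-SVP, 25.1 kcal/mol at M06-2X/6-31G(d), 26.2 kcal/mol at M06-2X/def2-TZVP, 27.7 kcal/mol at ωB97X-D/def2-TZVP and 27.1 kcal/mol at ωB97M-V/def2-TZVP. Each of these numbers can be set against the one from the level that supplied the geometries. In the first comparison, from B3LYP-D3(BJ)/def2-SVP to M06-2X/6-31G(d)//B3LYP-D3(BJ)/def2-SVP the barrier, counted from the reactant at its lowest located minimum, rises by 5.9 kcal/mol; both barriers are in electronic energy in the gas phase. In a second comparison, from B3LYP-D3(BJ)/def2-SVP to M06-2X/def2-TZVP//B3LYP-D3(BJ)/def2-SVP the barrier, counted from the reactant at its lowest located minimum, rises by 7.0 kcal/mol; both barriers are in electronic energy in the gas phase. In a third comparison, from B3LYP-D3(BJ)/def2-SVP to ωB97X-D/def2-TZVP//B3LYP-D3(BJ)/def2-SVP the barrier, counted from the reactant at its lowest located minimum, rises by 8.5 kcal/mol; both barriers are in electronic energy in the gas phase.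

That leaves the third question, the end of the path, with the two products formed. The step has a -0.3 kcal/mol reaction energy in electronic energy between the minima at the two ends of the path at ωB97M-V/def2-TZVP//B3LYP-D3(BJ)/def2-SVP in the gas phase. The path shows a -2.7 kcal/mol reaction energy in electronic energy between the minima at the two ends of the path at B3LYP-D3(BJ)/def2-SVP in the gas phase.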